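The one new bond in `CCC[C:7](/[CH:3]=[CH:11]\[CH:1]=[CH:5]/[CH:6]=[CH2:4])=[CH2:10]>>CCC/[C:7]1=[CH:3]/[CH:11]=[CH:1]\[CH:5]=[CH:6]/[CH2:4][CH2:10]1` is C4-C10, and no bond breaks outright. Walking the chain from end to end gives C10, C7, C3, C11, C1, C5, C6, C4, with the propyl group on C7. Both ends are methylene carbons, so joining C4 to C10 closes the chain on itself. C4-C6, C5-C1, C11-C3 and C7-C10 each drop to a single bond. C6-C5, C1-C11 and C3-C7 each rise to a double bond. What comes out is `CCC/[C:7]1=[CH:3]/[CH:11]=[CH:1]\[CH:5]=[CH:6]/[CH2:4][CH2:10]1`, a ring of eight carbons with three double bonds and the propyl group still on C7. As drawn, from left to right, this step is an 8 pi electrocyclic ring closure of an octatetraene. The barrier is counted from the lowest conformer of the tetraene; the reactant end of the computed path is a coiled form of the chain that lies above that conformer, so a height counted from that end is smaller and is not the barrier of the reaction.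

Note to self on the method: the saddle point and the minima on both sides were optimised at B3LYP-D3(BJ)/def2-SVP, and every other level here is a single point on those structures. Open questions for later me: how high is the saddle point above the tetraene, how much does that height differ from one level to the next, and what is the reaction energy at each? Energies are given in electronic energy at B3LYP-D3(BJ)/def2-SVP in the gas phase and a barrier is counted from the reactant at its lowest located minimum, unless something else is named.

Start with the level that found the geometry. Closing the ring there takes a 9.7 kcal/mol barrier at B3LYP-D3(BJ)/def2-SVP in the gas phase, in electronic energy, above the reactant at its lowest located minimum. The product side comes in at a reaction energy of -15.3 kcal/mol at B3LYP-D3(BJ)/def2-SVP in the gas phase, in electronic energy, between the reactant and the product, each at its lowest located minimum.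

Now the basis set changes and the functional stays, on the same structures. Here the tetraene faces an 11.0 kcal/mol barrier at B3LYP-D3(BJ)/def2-TZVP//B3LYP-D3(BJ)/def2-SVP in the gas phase, in electronic energy, above the reactant at its lowest located minimum. For the ring the calculation gives a reaction energy of -11.6 kcal/mol at B3LYP-D3(BJ)/def2-TZVP//B3LYP-D3(BJ)/def2-SVP in the gas phase, in electronic energy, between the reactant and the product, each at its lowest located minimum. In electronic energy in the gas phase, the change from B3LYP-D3(BJ)/def2-SVP to B3LYP-D3(BJ)/def2-TZVP//B3LYP-D3(BJ)/def2-SVP raises the barrier, counted from the reactant at its lowest located minimum, by 1.3 kcal/mol.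

Last, functional and basis set both change, again as a single point on those structures. The ring closure now carries a 12.3 kcal/mol barrier at ωB97X-D/6-311+G(d,p)//B3LYP-D3(BJ)/def2-SVP in the gas phase, in electronic energy, above the reactant at its lowest located minimum. The product side comes in at a reaction energy of -18.4 kcal/mol at ωB97X-D/6-311+G(d,p)//B3LYP-D3(BJ)/def2-SVP in the gas phase, in electronic energy, between the reactant and the product, each at its lowest located minimum. In electronic energy in the gas phase, the change from B3LYP-D3(BJ)/def2-SVP to ωB97X-D/6-311+G(d,p)//B3LYP-D3(BJ)/def2-SVP raises the barrier, counted from the reactant at its lowest located minimum, by 2.6 kcal/mol.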